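Student: What has to happen, bond by bond, for `N#C[CH:5]=[CH2:2].C[CH2:3][CH3:4]>>C[CH:3]=[CH2:4].N#C[CH2:5][CH3:2]` to go?

Tutor: H3-C5 and H4-C2 have to form, and C3-H3 and C4-H4 have to break. What is called its class here: steps of two public data sets, computed anew, whose bonds form, break and change in order between the same elements and in the same pattern as this one's.

Now look at the two molecules on the left. One is acrylonitrile, with a carbon-carbon double bond between C5 and C2. C5 carries a cyano group and one hydrogen, and C2 is a methylene end with two hydrogens. The other is propane, a chain of three carbons. C3 is its central carbon, a methylene bonded to a methyl group and to C4, and H3 is one of the two hydrogens on C3. C4 is a methyl carbon, and H4 is one of its three hydrogens.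

The two hydrogens that travel start on neighbouring carbons of propane and end on neighbouring carbons of acrylonitrile, all in the same step: H3 goes to C5, the carbon with the cyano group, and H4 goes to C2, the methylene end. On one side the product is propene: C3-C4 rises to a double bond, C3 bears the methyl group and one hydrogen, and C4 is a new methylene end. On the other side it is propanenitrile: C5-C2 drops to a single bond, C5 bears the cyano group and two hydrogens, the former H3 among them, and C2 is a new methyl carbon bearing the former H4. At the saddle point the reacting atoms form a ring of six atoms, running C3, H3, C5, C2, H4, C4.

The geometries come from B3LYP-D3(BJ)/def2-SVP; the barriers, electronic energies in the gas phase, count from the separated molecules. From B3LYP/def2-SVP to B3LYP-D3(BJ)/def2-SVP this step's barrier goes from 44.8 kcal/mol to 39.3 kcal/mol: by -5.5 kcal/mol. For that change the class's median is -5.7 kcal/mol over 71 steps computed alike; eight of ten lie between -6.9 kcal/mol and -4.7 kcal/mol; this step lies inside that span. A next step of this class computed alike: its barrier at B3LYP/def2-SVP plus the class's median, give or take 1.2 kcal/mol, is what to expect at B3LYP-D3(BJ)/def2-SVP: it held in eight of ten or more of these steps. On this step itself 44.8 kcal/mol with the median added gives 39.1 kcal/mol, 0.2 kcal/mol from the 39.3 kcal/mol at B3LYP-D3(BJ)/def2-SVP: within that allowance; with nothing added the two barriers lie 5.5 kcal/mol apart; this step is one of the 71 steps counted.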